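`c1ccc([N+:1](=[CH2:3])[O-:4])cc1.C/[CH:6]=[CH:7]/[N+](=O)[O-]`

The ring in which the bonds change has five atoms, N1, C3, O4, C6 and C7, and the drawing puts them in place: `c1ccc([N+:1](=[CH2:3])[O-:4])cc1.C/[CH:6]=[CH:7]/[N+](=O)[O-]>>C[C@H:6]1[O:4][N:1](c2ccccc2)[CH2:3][C@@H:7]1[N+](=O)[O-]`. The step drawn here, read from left to right, is a 1,3-dipolar cycloaddition of a nitrone to an alkene. Partner A is `[CH2:3]=[N+:1]([O-:4])c1ccccc1`, which bears N1, C3 and O4, and partner B is `C/[CH:6]=[CH:7]/[N+](=O)[O-]`, which bears C6 and C7.

Read the structures before asking anything of the calculation. In partner A, N1 carries a phenyl ring and stands between C3, a methylene end, and O4. In partner B, C6 carries a methyl group and C7 carries a nitro group. The new ring needs two new bonds: C3-C7 forms and O4-C6 forms. C3-N1 drops to a single bond, and C7-C6 drops to a single bond.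

The drawing leaves much open. Do these changes pass through one saddle point, or through stages? How far apart are the reacting ends at the saddle point? Which partner gives electrons to which? How high is the climb, and where does the path end?

Start with the path itself: along the path the bonds change in one stage. The saddle point on it is endo. What separates the reacting ends there? The optimised structure has 2.25 Å for C3-C7 and 2.01 Å for O4-C6 at the transition state. For scale, the finished ring has C3-C7 measuring 1.53 Å at the product end of the path and O4-C6 measuring 1.44 Å.

A length gives only a distance, and a sceptic also wants a measure of bonding. By bond order is meant the Wiberg bond order in the IAO basis, by charge the IAO charge, at B3LYP-D3(BJ)/def2-SVP. At the saddle point, the new links stand at a bond order of 0.32 for C3-C7 at the transition state and a bond order of 0.39 for O4-C6. Among the bonds already present in the partners, the calculation finds a bond order of 1.40 for C3-N1, a bond order of 1.42 for C7-C6 and a bond order of 1.19 for N1-O4. Put as progress, C3-C7 has made 31% of its change in bond order, and O4-C6 has made 39% of its change in bond order. On average the two forming bonds stand at 35% of their change in bond order, and the transition state is early.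

Now the question of direction. Two pairings of frontier orbitals are open, and the gap from the HOMO of partner B to the LUMO of partner A at B3LYP-D3(BJ)/def2-SVP, 6.4 eV, is larger than the gap from the HOMO of partner A to the LUMO of partner B at B3LYP-D3(BJ)/def2-SVP, 3.7 eV. Does charge actually move that way at the saddle point? Here partner A has given up 0.08 e of charge at the transition state, and partner B has taken up 0.08 e of charge at the transition state.

That leaves the energies, and their convention has to be stated. The level is ωB97M-V/def2-TZVP//B3LYP-D3(BJ)/def2-SVP in the gas phase, the energies are given in electronic energy and a barrier is counted from the complex of the two partners, unless something else is named. How much of the height hangs on the choice of functional? In the calculation, the barrier in electronic energy above the complex of the two partners in the gas phase, always with the saddle point and the minima on both sides as optimised at B3LYP-D3(BJ)/def2-SVP, comes to 7.6 kcal/mol at B3LYP-D3(BJ)/def2-SVP, 7.5 kcal/mol at B3LYP-D3(BJ)/6-31G(d), 5.5 kcal/mol at PBE0-D3(BJ)/def2-SVP, 11.5 kcal/mol at ωB97X-D/6-311+G(d,p) and 10.7 kcal/mol at ωB97M-V/def2-TZVP. Last, where does the step end? The path closes with a -32.0 kcal/mol reaction energy at ωB97M-V/def2-TZVP//B3LYP-D3(BJ)/def2-SVP in the gas phase, in electronic energy, between the minima at the two ends of the path.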